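Two bonds have to be made in `c1ccc(-[c:1]2[n:6][n:7][cH:10][n:4][n:2]2)nc1.C[C:5]#[CH:3]>>C[C:5]1=[CH:3][C@@:1]2(c3ccccn3)[N:6]=[N:7][C@@H:10]1[N:4]=[N:2]2`: C1-C3 and C10-C5. C1 is the ring carbon that carries the pyridyl group and C10 is the ring carbon that carries hydrogen, with two nitrogens between them on either side of the six-membered ring C1, N6, N7, C10, N4, N2. The alkyne brings C3, with its hydrogen, to C1, and C5, with its methyl group, to C10. No bond is drawn as breaking. C1-N2 drops to a single bond, and so do C1-N6, N4-C10 and N7-C10. N2-N4 rises to a double bond, as does N6-N7. C3-C5 drops from a triple to a double bond.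

As drawn, from left to right, this step is a Diels-Alder reaction of an azine with an alkyne.

Where do the structures of this path come from? The saddle point and the minima on both sides were optimised at B3LYP-D3(BJ)/def2-SVP in the gas phase, and every other level here is a single point on those geometries.

What does each of the other levels do to the barrier? For the energies from here on, unless something else is named, an energy here is an electronic energy at B3LYP-D3(BJ)/def2-SVP in the gas phase and a barrier is counted from the separated molecules. The first change of level keeps the basis set of the geometry's own level: from B3LYP-D3(BJ)/def2-SVP to B3LYP/def2-SVP//B3LYP-D3(BJ)/def2-SVP the barrier, counted from the separated molecules, rises by 8.4 kcal/mol; both barriers are in electronic energy in the gas phase. Two other basis sets come next, with the functional of the geometry's own level. For the first of them, from B3LYP-D3(BJ)/def2-SVP to B3LYP-D3(BJ)/6-31G(d)//B3LYP-D3(BJ)/def2-SVP the barrier, counted from the separated molecules, falls by 1.7 kcal/mol; both barriers are in electronic energy in the gas phase. For the second, from B3LYP-D3(BJ)/def2-SVP to B3LYP-D3(BJ)/def2-TZVP//B3LYP-D3(BJ)/def2-SVP the barrier, counted from the separated molecules, rises by 2.4 kcal/mol; both barriers are in electronic energy in the gas phase. Now that second basis set stays and the functional changes. With the first new functional, from B3LYP-D3(BJ)/def2-SVP to M06-2X/def2-TZVP//B3LYP-D3(BJ)/def2-SVP the barrier, counted from the separated molecules, rises by 3.5 kcal/mol; both barriers are in electronic energy in the gas phase. With the other, from B3LYP-D3(BJ)/def2-SVP to ωB97M-V/def2-TZVP//B3LYP-D3(BJ)/def2-SVP the barrier, counted from the separated molecules, rises by 3.1 kcal/mol; both barriers are in electronic energy in the gas phase.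

How high is the barrier itself at each level? Starting from the geometry's own level and taking the others in the same order, the barrier in electronic energy above the separated molecules in the gas phase, always with the saddle point and the minima on both sides as optimised at B3LYP-D3(BJ)/def2-SVP, comes to 12.1 kcal/mol at B3LYP-D3(BJ)/def2-SVP, 20.5 kcal/mol at B3LYP/def2-SVP, 10.4 kcal/mol at B3LYP-D3(BJ)/6-31G(d), 14.5 kcal/mol at B3LYP-D3(BJ)/def2-TZVP, 15.6 kcal/mol at M06-2X/def2-TZVP and 15.2 kcal/mol at ωB97M-V/def2-TZVP.

The last question concerns the two sides of the drawing, the separate molecules `c1ccc(-c2nncnn2)nc1` and `C#CC` against `CC1=C[C@]2(c3ccccn3)N=N[C@H]1N=N2`. What energy lies between them at each level? The sequence opens with a reaction energy of -40.5 kcal/mol in electronic energy between the separate, relaxed molecules of the two sides at B3LYP-D3(BJ)/def2-SVP in the gas phase. Next comes a reaction energy of -32.4 kcal/mol in electronic energy between the separate, relaxed molecules of the two sides at B3LYP/def2-SVP//B3LYP-D3(BJ)/def2-SVP in the gas phase. The two levels with the other basis sets bring a reaction energy of -43.3 kcal/mol in electronic energy between the separate, relaxed molecules of the two sides at B3LYP-D3(BJ)/6-31G(d)//B3LYP-D3(BJ)/def2-SVP in the gas phase and a reaction energy of -36.4 kcal/mol in electronic energy between the separate, relaxed molecules of the two sides at B3LYP-D3(BJ)/def2-TZVP//B3LYP-D3(BJ)/def2-SVP in the gas phase. The last pair of levels brings a reaction energy of -37.9 kcal/mol in electronic energy between the separate, relaxed molecules of the two sides at M06-2X/def2-TZVP//B3LYP-D3(BJ)/def2-SVP in the gas phase and a reaction energy of -41.3 kcal/mol in electronic energy between the separate, relaxed molecules of the two sides at ωB97M-V/def2-TZVP//B3LYP-D3(BJ)/def2-SVP in the gas phase.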